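`C[C:1](=[O:6])/[CH:4]=[CH:2]\[O:9][C:8](=O)C1OCCO1>>C/[C:1]([O:6][C:8](=O)C1OCCO1)=[CH:4]/[CH:2]=[O:9]` is the 1,3-dioxolan-2-yl member, and `CC(=O)c1ccc([C:8](=O)[O:9]/[CH:2]=[CH:4]\[C:1](C)=[O:6])cc1>>CC(=O)c1ccc([C:8](=O)[O:6]/[C:1](C)=[CH:4]\[CH:2]=[O:9])cc1` is the 4-acetylphenyl member. As drawn, from left to right, either reaction is a 1,5-shift of an acyl group between the two oxygens of an enol ester of a 1,3-dicarbonyl compound.

The reacting chain stays the same in both reactions, and so do its labels. C1 is a ketone carbon that bears a methyl group and the carbonyl oxygen O6, and it is joined to C4. C4 is double-bonded to C2, and C2 carries O9. O9 is the ester oxygen, joined to the acyl carbon C8. Each reactant is therefore a methyl ketone at one end of the chain O6, C1, C4, C2, O9 and an enol ester at the other. In the same step, the O6-C8 bond forms and the O9-C8 bond breaks, so the acyl group ends up on the other oxygen. C1-C4 rises to a double bond, and C2-O9 rises to a double bond. O6-C1 drops to a single bond, and C4-C2 drops to a single bond.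

The one group that is changed stands on C8, the atom at which one bond forms and another breaks. The 1,3-dioxolan-2-yl member carries a saturated five-membered ring with two oxygens, attached through the carbon between them. The 4-acetylphenyl member carries a benzene ring with an acetyl group opposite the point of attachment. Each product is an enol ester on O6, with the same group on C8. There, C1 bears the methyl group and is double-bonded to C4, while C2 and O9 form an aldehyde end.

Both members' barriers are counted from the reactant at its lowest located minimum; which barrier is the lower is said only for gaps over 1.0 kcal/mol; both levels are asked on one set of geometries, optimised at B3LYP-D3(BJ)/def2-SVP; electronic energy and the gas phase hold for every barrier here. The 1,3-dioxolan-2-yl member comes to a barrier of 16.0 kcal/mol at B3LYP-D3(BJ)/def2-SVP, the 4-acetylphenyl member to one of 18.9 kcal/mol; between the two lies a gap of 2.9 kcal/mol, the 1,3-dioxolan-2-yl member being the lower. For the 1,3-dioxolan-2-yl member the barrier at B3LYP-D3(BJ)/def2-TZVP is 16.0 kcal/mol, for the 4-acetylphenyl member it is 18.8 kcal/mol; between the two lies a gap of 2.8 kcal/mol, the 1,3-dioxolan-2-yl member being the lower. With the change of level the 1,3-dioxolan-2-yl member's barrier moves by 0.0 kcal/mol and the 4-acetylphenyl member's by -0.1 kcal/mol; the 4-acetylphenyl member's barrier less the 1,3-dioxolan-2-yl member's makes a gap of +2.9 kcal/mol before the change and of +2.8 kcal/mol after, a move of 0.1 kcal/mol. Across 311 counted pairs of 235 reactions in this class, by size, the median move is 0.3 kcal/mol for a barrier and 0.3 kcal/mol for a gap, and eight gaps of ten move by 0.7 kcal/mol or less; counted over the 175 pairs whose gap is called at B3LYP-D3(BJ)/def2-SVP: the same order at B3LYP-D3(BJ)/def2-TZVP in 144, the other order in none, too close to call in 31; this pair is one of those counted. With a further pair of the class in view, the gap at B3LYP-D3(BJ)/def2-SVP stands for the gap at B3LYP-D3(BJ)/def2-TZVP, give or take 0.7 kcal/mol in eight cases of ten; against a gap's 0.3 kcal/mol, a barrier's own median move is 0.3 kcal/mol: no more; what is counted is how the change of level carries through a pair, not the error of either level. The gap of this pair moves by 0.1 kcal/mol, which lies within the 0.7 kcal/mol of eight in ten; the order of the two holds, with the 1,3-dioxolan-2-yl member the lower at B3LYP-D3(BJ)/def2-SVP as at B3LYP-D3(BJ)/def2-TZVP.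

How often such an estimate holds was counted on some computed cases of the class; for further cases it may hold less often.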